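In `CO[C:2](=O)[C@@:9]1(C)[CH:5]=[CH:1][CH:3]=[C:4]1[N+](=O)[O-]>>CO[C:2](=O)[C@@:4]1([N+](=O)[O-])[C:9](C)=[CH:5][CH:1]=[CH:3]1`, the bond C2-C4 has to be made and the bond C2-C9 has to be broken. C2 is the carbonyl carbon of the ester group. On the left it is bonded to C9, the ring carbon that also bears the methyl group; on the right it is bonded to C4, the ring carbon that bears the nitro group. C9 and C4 are neighbours in a five-membered ring whose other members are C5, C1 and C3. The methyl group stays on C9 and the nitro group stays on C4. The drawn double bonds change places as well: C9-C5 rises to a double bond and C3-C1 rises to a double bond, while C4-C3 drops to a single bond and C1-C5 drops to a single bond. The step drawn here, read from left to right, is a [1,5]-sigmatropic shift of an acyl group around a cyclopentadiene ring.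

The saddle point between these structures and the minima on both sides were optimised at B3LYP-D3(BJ)/def2-SVP, and each further level named below is a single point on those geometries. How high is the barrier to carrying C2 from C9 to C4? How far does that number differ from one level to another? And what energy separates reactant from product? Unless the sentence names something else, read every energy as electronic energy at B3LYP-D3(BJ)/def2-SVP in the gas phase and every barrier as measured from the reactant at its lowest located minimum.

The level of the optimisation itself yields a 34.4 kcal/mol barrier at B3LYP-D3(BJ)/def2-SVP in the gas phase, in electronic energy, above the reactant at its lowest located minimum. A single point on those geometries comes to a 35.0 kcal/mol barrier at B3LYP-D3(BJ)/def2-TZVP//B3LYP-D3(BJ)/def2-SVP in the gas phase, in electronic energy, above the reactant at its lowest located minimum. A second single point returns a 33.9 kcal/mol barrier at PBE0-D3(BJ)/def2-TZVP//B3LYP-D3(BJ)/def2-SVP in the gas phase, in electronic energy, above the reactant at its lowest located minimum. The third brings a 36.8 kcal/mol barrier at ωB97M-V/def2-TZVP//B3LYP-D3(BJ)/def2-SVP in the gas phase, in electronic energy, above the reactant at its lowest located minimum. The fourth delivers a 35.2 kcal/mol barrier at M06-2X/6-31G(d)//B3LYP-D3(BJ)/def2-SVP in the gas phase, in electronic energy, above the reactant at its lowest located minimum.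

Now the two ends of the step. The optimisation's own level yields a reaction energy of 4.4 kcal/mol at B3LYP-D3(BJ)/def2-SVP in the gas phase, in electronic energy, between the reactant and the product, each at its lowest located minimum. The single points, in the same sequence, begin with a reaction energy of 5.2 kcal/mol at B3LYP-D3(BJ)/def2-TZVP//B3LYP-D3(BJ)/def2-SVP in the gas phase, in electronic energy, between the reactant and the product, each at its lowest located minimum. Next stands a reaction energy of 5.4 kcal/mol at PBE0-D3(BJ)/def2-TZVP//B3LYP-D3(BJ)/def2-SVP in the gas phase, in electronic energy, between the reactant and the product, each at its lowest located minimum. The third single point brings a reaction energy of 4.2 kcal/mol at ωB97M-V/def2-TZVP//B3LYP-D3(BJ)/def2-SVP in the gas phase, in electronic energy, between the reactant and the product, each at its lowest located minimum. The fourth delivers a reaction energy of 4.8 kcal/mol at M06-2X/6-31G(d)//B3LYP-D3(BJ)/def2-SVP in the gas phase, in electronic energy, between the reactant and the product, each at its lowest located minimum.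

What remains is each barrier set against the one from the level of the geometry, in the same sequence of levels. To begin with, in electronic energy in the gas phase, the change from B3LYP-D3(BJ)/def2-SVP to B3LYP-D3(BJ)/def2-TZVP//B3LYP-D3(BJ)/def2-SVP moves the barrier, counted from the reactant at its lowest located minimum, by 0.6 kcal/mol: the two values count as about the same. Next, in electronic energy in the gas phase, the change from B3LYP-D3(BJ)/def2-SVP to PBE0-D3(BJ)/def2-TZVP//B3LYP-D3(BJ)/def2-SVP moves the barrier, counted from the reactant at its lowest located minimum, by 0.5 kcal/mol: the two values count as about the same. Then, in electronic energy in the gas phase, the change from B3LYP-D3(BJ)/def2-SVP to ωB97M-V/def2-TZVP//B3LYP-D3(BJ)/def2-SVP raises the barrier, counted from the reactant at its lowest located minimum, by 2.4 kcal/mol. Finally, in electronic energy in the gas phase, the change from B3LYP-D3(BJ)/def2-SVP to M06-2X/6-31G(d)//B3LYP-D3(BJ)/def2-SVP moves the barrier, counted from the reactant at its lowest located minimum, by 0.8 kcal/mol: the two values count as about the same.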